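In `C[C:1](O)([OH:9])[C:5](C)(C)[O:2]O>>C[C@:1](O)([O:2]O)[C:5](C)(C)[OH:9]` the bonds C1-O2 and C5-O9 have to form and the bonds C1-O9 and C5-O2 have to break. The steps of one class all share one pattern of changing bonds between the same elements; in this step two carbon-oxygen bonds form and two carbon-oxygen bonds break; the members are steps that start from one molecule, taken from two public data sets and computed anew. The class takes in which changing bonds share an atom and leaves out all else in a structure; in size the members go up to 9 non-hydrogen atoms. The reactant is a geminal diol on one carbon, joined to a hydroperoxide on the next. C1 bears a methyl group and two hydroxyl groups, one of which has O9 as its oxygen. C5 is the neighbour of C1 and bears two methyl groups and the hydroperoxy group, whose inner oxygen is O2 and whose outer oxygen carries the hydrogen. O9 has one bond to carbon and one to hydrogen, and O2 has one bond to carbon and one to the outer oxygen. The molecule is uncharged and open-chain, and both carbons are saturated. In the product, an isomer of the reactant, the hydroperoxy group stands on C1 through O2, and the hydroxyl group of O9 stands on C5. C1 now carries four different groups and is drawn with a defined configuration. At the saddle point the reacting atoms C1, O2, C5 and O9 form a ring of four atoms. Gas phase, electronic energies, barriers from the minimum at the reactant end of the path; the geometries come from B3LYP-D3(BJ)/def2-SVP. 77.5 kcal/mol at B3LYP-D3(BJ)/def2-SVP, 82.5 kcal/mol at ωB97M-V/def2-TZVP: this step's barrier moves by +5.0 kcal/mol between the two. Its class, 127 steps computed alike, has a median of +3.4 kcal/mol for that change, with eight of ten from +0.9 kcal/mol to +5.3 kcal/mol: this step lies inside that span. An estimate for a next step of the class computed alike: its barrier at B3LYP-D3(BJ)/def2-SVP and the class's median on top, 2.5 kcal/mol either way, for the barrier at ωB97M-V/def2-TZVP; eight of ten or more of the counted steps bear that out. If nothing is added, this step's barrier at B3LYP-D3(BJ)/def2-SVP is 5.0 kcal/mol off the one at ωB97M-V/def2-TZVP; with the median added the sum reads 80.9 kcal/mol and misses by 1.6 kcal/mol: within the allowance. This step is itself among the 127 steps counted.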